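The question is what number counts as "the barrier" of the step `C[Si:8](C)(C)[C:5](c1ccc(C(F)(F)F)cc1)=[O:7]>>C[Si:8](C)(C)[O:7][C:5]c1ccc(C(F)(F)F)cc1`, and how many such numbers one saddle point carries.

The bond Si8-O7 forms and the bond Si8-C5 breaks, while C5-O7 drops to a single bond. In the reactant C5 stands between Si8 and the aryl ring, which bears a trifluoromethyl group, and holds O7 by a double bond. In the product Si8 keeps its three methyl groups and sits on O7, and C5 has two neighbours left, O7 and the aryl ring. The step drawn here, read from left to right, is a 1,2-shift of silicon from carbon to oxygen in an acylsilane.

Several things are open from here. How high does the saddle point stand above the reactant? How far does that number move from one kind of energy to the next? What becomes of it when the same geometries are taken to other levels? And where does the step end?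

An energy needs its terms fixed before it can be quoted: energies are given in electronic energy at ωB97M-V/def2-TZVP//B3LYP-D3(BJ)/def2-SVP in the gas phase, unless something else is named, and a barrier is counted from the reactant at its lowest located minimum. On that footing the step has to cross a 29.2 kcal/mol barrier in electronic energy above the reactant at its lowest located minimum at ωB97M-V/def2-TZVP//B3LYP-D3(BJ)/def2-SVP in the gas phase.

This bare electronic energy is the start of the ladder of kinds. Zero-point energy is the vibrational energy that a molecule keeps even in its lowest vibrational state. With this term included, the step has a 28.1 kcal/mol barrier in electronic energy with zero-point energy above the reactant at its lowest located minimum at ωB97M-V/def2-TZVP//B3LYP-D3(BJ)/def2-SVP in the gas phase. For the geometry's own level, going from electronic energy to electronic energy with zero-point energy at B3LYP-D3(BJ)/def2-SVP in the gas phase lowers the barrier, counted from the reactant at its lowest located minimum, by 1.1 kcal/mol.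

Enthalpy is the next rung, and there the step has a 27.7 kcal/mol barrier in enthalpy above the reactant at its lowest located minimum at ωB97M-V/def2-TZVP//B3LYP-D3(BJ)/def2-SVP in the gas phase. For the geometry's own level, going from electronic energy to enthalpy at B3LYP-D3(BJ)/def2-SVP in the gas phase lowers the barrier, counted from the reactant at its lowest located minimum, by 1.5 kcal/mol.

Free energy comes after that, and the calculation places the saddle point at a 28.4 kcal/mol barrier in free energy (harmonic, 1 atm) above the reactant at its lowest located minimum at ωB97M-V/def2-TZVP//B3LYP-D3(BJ)/def2-SVP in the gas phase. For the geometry's own level, going from electronic energy to free energy (harmonic, 1 atm) at B3LYP-D3(BJ)/def2-SVP in the gas phase moves the barrier, counted from the reactant at its lowest located minimum, by 0.8 kcal/mol, which counts as about the same. The low modes are the next choice, and their treatment leaves the step with a 28.4 kcal/mol barrier in free energy (low modes after Grimme, 1 atm) above the reactant at its lowest located minimum at ωB97M-V/def2-TZVP//B3LYP-D3(BJ)/def2-SVP in the gas phase. The standard state is the final choice: the harmonic treatment then has a 28.4 kcal/mol barrier in free energy (harmonic, 1 M) above the reactant at its lowest located minimum at ωB97M-V/def2-TZVP//B3LYP-D3(BJ)/def2-SVP in the gas phase, and the treatment of the low modes has a 28.4 kcal/mol barrier in free energy (low modes after Grimme, 1 M) above the reactant at its lowest located minimum at ωB97M-V/def2-TZVP//B3LYP-D3(BJ)/def2-SVP in the gas phase.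

Now the kind of energy stays electronic and the level changes. Keeping the structures of the saddle point and of the minima on both sides as B3LYP-D3(BJ)/def2-SVP gave them, the barrier in electronic energy above the reactant at its lowest located minimum in the gas phase is 35.8 kcal/mol at B3LYP-D3(BJ)/def2-SVP, 33.5 kcal/mol at M06-2X/6-311+G(d,p), 32.4 kcal/mol at ωB97X-D/def2-TZVP and 29.2 kcal/mol at ωB97M-V/def2-TZVP. Taken one at a time against the level of the geometries, going from B3LYP-D3(BJ)/def2-SVP to M06-2X/6-311+G(d,p)//B3LYP-D3(BJ)/def2-SVP, in electronic energy in the gas phase, lowers the barrier, counted from the reactant at its lowest located minimum, by 2.3 kcal/mol. Likewise, going from B3LYP-D3(BJ)/def2-SVP to ωB97X-D/def2-TZVP//B3LYP-D3(BJ)/def2-SVP, in electronic energy in the gas phase, lowers the barrier, counted from the reactant at its lowest located minimum, by 3.4 kcal/mol.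

That leaves the far end of the path, the product with O7 bound to Si8.

The step has a 21.9 kcal/mol reaction energy in electronic energy between the minima at the two ends of the path at ωB97M-V/def2-TZVP//B3LYP-D3(BJ)/def2-SVP in the gas phase. The step shows a 28.2 kcal/mol reaction energy in electronic energy between the minima at the two ends of the path at B3LYP-D3(BJ)/def2-SVP in the gas phase.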